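Question: for the reaction `N[CH:6]=O.C=[C:1]=[NH+:3][C-:9]=C>>C=[CH:1][NH:3][C:9](=C)[C:6](N)=O`, follow the changing bonds along the computed path and say where the transition state lies and how high the barrier is.

Start with the structures as drawn. In `N[CH:6]=O` the carbon C6 carries three things: an amino group, a doubly bonded oxygen and the hydrogen H6. In `C=[C:1]=[NH+:3][C-:9]=C` the nitrogen N3 bears a hydrogen and a formal positive charge. On one side it is doubly bonded to C1, which is itself doubly bonded to a terminal methylene group. On the other side N3 is singly bonded to C9, which bears a formal negative charge and is doubly bonded to a methylene group of its own. C1 and C9 are thus both neighbours of N3. The product `C=[CH:1][NH:3][C:9](=C)[C:6](N)=O` is drawn with no formal charges, and in it N3 links two alkene carbons.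

Comparing the two sides gives the list of changes. C6-C9 forms, which puts the amide carbon on C9. C1-H6 forms, which gives C1 a hydrogen. C6-H6 breaks. The hydrogen H6 leaves C6 and ends on C1, while C6 ends on C9.

Three questions are open. Where do the atoms stand at a point near the start of the stretch, and what is the energy there? Where does the transition state lie? Do the two bonds to H6 change together or one after the other?

Two conventions come in at this place. For the energies, the level is B3LYP-D3(BJ)/def2-SVP in the gas phase and the energies are given in electronic energy, unless something else is named; a barrier is counted from the complex of the two partners. For the bonding, the bond orders are of Wiberg's kind, in the IAO basis and the charges are IAO charges.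

Look at the three distances around H6 and C6, walking from the reactant end: at 26% of the stretch of the path in which the bonds change the electronic energy at B3LYP-D3(BJ)/def2-SVP in the gas phase is 13.6 kcal/mol above the complex of the two partners, with C6-C9 at 2.47 Å (bond order 0.10), C1-H6 at 1.85 Å (0.13), C6-H6 at 1.16 Å (0.77).

The next thing to locate is the saddle point itself. In the calculation the transition state lies at 39% of the stretch of the path in which the bonds change. Its height comes out as a barrier in electronic energy above the complex of the two partners at B3LYP-D3(BJ)/def2-SVP in the gas phase that comes to 14.6 kcal/mol. Energies on the same geometries with the second method give a barrier in electronic energy above the complex of the two partners at ωB97M-V/def2-TZVP//B3LYP-D3(BJ)/def2-SVP in the gas phase that comes to 17.1 kcal/mol.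

Now the hydrogen. H6 has one bond to give up and one to make, and the question is how the two are timed. The bond orders show that along the path C6-H6 and C1-H6 change together.

What remains is the product end of the stretch, where the thing to look at is the distance between C6 and C9 and the place of H6: at 97% of the stretch of the path in which the bonds change the electronic energy at B3LYP-D3(BJ)/def2-SVP in the gas phase is 58.2 kcal/mol below the complex of the two partners, with C6-C9 at 1.77 Å (bond order 0.83), C1-H6 at 1.09 Å (0.91), C6-H6 at 2.22 Å (0.01).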